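A: Read `C/N=C1\[O:3][C@H:7]2C[C@@H:9]12` as drawn. C7 carries H7 and is bonded to the ring oxygen O3, to a methylene carbon and to C9. C9 sits next to the carbon that bears the exocyclic methylimine group. C7, C9 and the methylene carbon make a three-membered ring, and that ring shares one edge with a four-membered ring that contains O3.

B: And the product?

A: It is `C/N=C1\[O+:3]=[C-:7]C[CH2:9]1`, a single five-membered ring. C7-C9 breaks, C7-H7 breaks, and C9-H7 forms. C7 is left with two neighbours, O3 and the methylene carbon, and is drawn with a negative formal charge next to a positive O3.

B: What would one say from the structures alone?

A: The forecaster reasoned that the shared ring bond should stretch cheaply, and that the oxygen on C7 should help as it lengthens. It thought the hydrogen would stay where it is until C9 had lost its partner and could accept it. So it expected the carbon-carbon cleavage to come ahead of the hydrogen migration, in two stages through one transition state.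

B: And the height and place of the saddle point?

A: The forecaster judged the product to be a high-energy species, so the transition state should be late. It expected the reactant's own high energy to keep the barrier from becoming enormous.

B: Then let us walk the path. Conventions to begin with.

A: Throughout, energies are given in electronic energy at B3LYP-D3(BJ)/def2-SVP in the gas phase, unless something else is named, and a barrier is counted from the minimum at the reactant end of the path. Also, bond orders are Wiberg bond orders in the IAO basis.

B: Where do the three atoms C7, H7 and C9 stand near the reactant end of the stretch?

A: In the calculation, 5% into the stretch of the path in which the bonds change, the electronic energy at B3LYP-D3(BJ)/def2-SVP in the gas phase stands at 26.4 kcal/mol above the minimum at the reactant end of the path; C9-H7 is 2.00 Å long (bond order 0.02), C7-H7 is 1.11 Å long (0.91), C7-C9 is 1.78 Å long (0.81).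

B: Next I want the hydrogen between its two carbons, close to the top.

A: There, 48% into that stretch the energy stands at 56.1 kcal/mol; C9-H7 is 1.28 Å long (bond order 0.52), C7-H7 is 1.44 Å long (0.38), C7-C9 is 1.87 Å long (0.44).

B: How high is the top itself?

A: The path's summit amounts to a barrier of 56.2 kcal/mol in electronic energy above the minimum at the reactant end of the path at B3LYP-D3(BJ)/def2-SVP in the gas phase. A single-point energy on the same geometries yields a barrier of 55.5 kcal/mol in electronic energy above the minimum at the reactant end of the path at ωB97M-V/def2-TZVP//B3LYP-D3(BJ)/def2-SVP in the gas phase.

B: Set that against the number given blind.

A: On the height, the blind forecast of 38.0 kcal/mol for the barrier in electronic energy above the minimum at the reactant end of the path at B3LYP-D3(BJ)/def2-SVP in the gas phase was 18.2 kcal/mol too low.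

B: Where on the path does the saddle point lie?

A: The transition state comes at 46% of the stretch of the path in which the bonds change. As to its character, the blind forecast that the transition state would be late does not hold: judged by how far the bond changes have come, the transition state is central.

B: Does the ring bond go ahead of the hydrogen?

A: The sequence: the forecast that C7-C9 would change before C9-H7 along the path stays open: the calculation does not settle it.

B: Which leaves the profile as a whole.

A: The forecast that the path would run in two stages does not hold: along the path the bonds change in one stage.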